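`C[S@@:3](=[O:9])[S:1][CH2:4]c1ncco1`

Start with the ring of five atoms in which the bonds change, and you will find H4, C4, S1, S3 and O9 in it. Here is the reaction as drawn: `C[S@@:3](=[O:9])[S:1][CH2:4]c1ncco1>>C[S:3][OH:9].c1coc([CH:4]=[S:1])n1`. The step drawn here, read from left to right, is a syn elimination of a thiosulfinate over five centres, giving a thiocarbonyl compound and a sulfenic acid.

Now read the reactant, `C[S@@:3](=[O:9])[S:1][CH2:4]c1ncco1`, with me. S3 carries the methyl group and O9, and it is bonded to S1. S1 is bonded to C4, and C4 carries H4 and the ring of carbon, nitrogen and oxygen atoms. You have one molecule on the left and two on the right: `C[S:3][OH:9]`, with the former H4 on O9, and `[S:1]=[CH:4]c1ncco1`, with S1 doubly bonded to C4.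

You can read the changing bonds off the drawing. H4-O9 forms, while H4-C4 breaks and S1-S3 breaks. C4-S1 rises to a double bond, and S3-O9 drops to a single bond. So H4 moves from C4 to O9, and the two sulfur atoms part company: S3 ends up in the sulfenic acid, S1 in the thiocarbonyl compound.

Two conventions for our walk along the path. Throughout, energies are given in electronic energy at B3LYP-D3(BJ)/def2-SVP in the gas phase, unless something else is named, and a barrier is counted from the minimum at the reactant end of the path. Also, the bond orders are of Wiberg's kind, in the IAO basis.

Look at the distances from H4 to its two partners, and at S1-S3: at 24% of the stretch of the path in which the bonds change the electronic energy at B3LYP-D3(BJ)/def2-SVP in the gas phase is 4.7 kcal/mol above the minimum at the reactant end of the path, with H4-O9 at 1.73 Å (bond order 0.10), H4-C4 at 1.12 Å (0.81), S1-S3 at 2.41 Å (0.65).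

How high is the pass you have to cross? The calculation finds a 13.2 kcal/mol barrier in electronic energy above the minimum at the reactant end of the path at B3LYP-D3(BJ)/def2-SVP in the gas phase. Beside it stands a 24.7 kcal/mol barrier in electronic energy above the minimum at the reactant end of the path at ωB97M-V/def2-TZVP//B3LYP-D3(BJ)/def2-SVP in the gas phase.

Where does the transition state lie? The transition state comes at 52% of the stretch of the path in which the bonds change. Along the path the bonds change in one stage.

How far have the forming and breaking bonds come at that saddle point? The three forming and breaking bonds have made 52% of their change in bond order at the transition state, on average: by that measure (under 40% early, over 60% late) it is central; where it lies on the way, in per cent of the stretch, is another measure.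

Do H4-C4 and H4-O9 change one after the other, or together? Along the path H4-C4 and H4-O9 change together.

Which of these two has come further at the transition state? At the transition state, H4-C4 and H4-O9 are about equally far along.

And what of S1-S3, the bond between the two sulfur atoms? S1-S3 reaches half of its change at 54% of the stretch of the path in which the bonds change.

Look once more at H4 and at S1-S3: at 98% of the stretch of the path in which the bonds change the electronic energy at B3LYP-D3(BJ)/def2-SVP in the gas phase is 5.5 kcal/mol above the minimum at the reactant end of the path, with H4-O9 at 0.99 Å (bond order 0.78), H4-C4 at 1.94 Å (0.08), S1-S3 at 2.77 Å (0.21). For the whole step the calculation gives a reaction energy in electronic energy between the minima at the two ends of the path at B3LYP-D3(BJ)/def2-SVP in the gas phase that comes to 4.5 kcal/mol. Oxidised sulfur needs a larger basis than def2-SVP. This step's reaction energy is better taken from ωB97M-V/def2-TZVP, which on the same geometries gives +18.4 kcal/mol.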